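What can be read off the drawing before any number is asked for? The reactant `C[C:3](=[C:7](O)O)/[C:6](O)=[CH:2]\C` is a chain of four reacting carbons, C2, C6, C3 and C7. C7 carries two hydroxyl groups. C6 carries one hydroxyl group. C3 carries a methyl group, and C2 carries a methyl group and a hydrogen. In the product `C[C:3]1=[C:6](O)[CH:2](C)[C:7]1(O)O` the same four carbons make up a four-membered ring.

Which bonds must change? C7-C2 forms and joins the two ends of the chain. C7-C3 drops to a single bond. C6-C3 rises to a double bond. C6-C2 drops to a single bond. Nothing is broken outright.

What would one make of this from the structures alone? The forecaster reasoned that the closure is a single event through one transition state, so the path should run in one stage. The forecaster argued that the oxygen lone pairs spread into the chain of the reactant, and that ring closure would take away that conjugation. The forecaster concluded that the product should be the less stable side, and it reasoned that the transition state should therefore be late. On the height, the forecaster thought that the unsubstituted closure would set the scale. It reasoned that the hydroxyl groups on C7 would soften the transition state, while the methyl groups were expected to offset part of that. The barrier was expected to lie a little below the parent value.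

What has to be fixed before any of this can be tested? Two conventions. On the energies, what follows is electronic energy at B3LYP-D3(BJ)/def2-SVP in the gas phase wherever nothing else is named, with each barrier counted from the minimum at the reactant end of the path. On the bonds, bond orders are Wiberg bond orders in the IAO basis.

Now the path itself. The thing to watch is the gap between the two chain ends, C7 and C2. Where do they stand close to the top of the climb? The calculation gives a point there: 49% into the stretch of the path in which the bonds change, the electronic energy at B3LYP-D3(BJ)/def2-SVP in the gas phase stands at 42.7 kcal/mol above the minimum at the reactant end of the path; C7-C2 is 2.34 Å long (bond order 0.34). And where is the top itself? In the calculation, the transition state comes at 55% of the stretch of the path in which the bonds change. On the position: the blind forecast that the transition state would be late does not hold: judged by how far the bond changes have come, the transition state is central.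

How high is the top? The calculation gives a 43.1 kcal/mol barrier in electronic energy above the minimum at the reactant end of the path at B3LYP-D3(BJ)/def2-SVP in the gas phase. Does a second functional on the same geometry tell another tale? It gives a 44.4 kcal/mol barrier in electronic energy above the minimum at the reactant end of the path at ωB97M-V/def2-TZVP//B3LYP-D3(BJ)/def2-SVP in the gas phase. On the height: the blind forecast of 36.0 kcal/mol for the barrier in electronic energy above the minimum at the reactant end of the path at B3LYP-D3(BJ)/def2-SVP in the gas phase came out 7.1 kcal/mol too low.

What remains to look at is the product end, where the ring should be all but closed. How long is the new bond there, and what is the energy? Near the end of the stretch, 96% into the stretch of the path in which the bonds change, the electronic energy at B3LYP-D3(BJ)/def2-SVP in the gas phase stands at 25.0 kcal/mol above the minimum at the reactant end of the path; C7-C2 is 1.73 Å long (bond order 0.83). Is there any pause between these points? On the shape of the path: the blind forecast that the path would run in one stage holds: the path has a single stage.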